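Student: In `CC(=O)C(C)NC(C)O`, how does a methyl group get from one carbon to another, and what does it cost?

Tutor: Start with what the drawing shows. Here is the labelled reaction: `CC(N[CH:2]([OH:7])[CH3:8])[C:5](C)=[O:4]>>CC(N[CH:2]=[O:7])[C:5](C)([OH:4])[CH3:8]`. C2 carries four things: a hydrogen, the hydroxyl group made of O7 and H7, the methyl group C8, and the amine nitrogen. That nitrogen is bonded to a backbone carbon with a methyl group of its own, and this carbon is bonded to C5. C5 is a ketone carbon, double-bonded to O4 and bearing one further methyl group. In the product `CC(N[CH:2]=[O:7])[C:5](C)([CH3:8])[OH:4]`, C8 sits on C5, the former H7 sits on O4, and C2 keeps only its hydrogen, the nitrogen and O7.

Now list the changes. C8-C5 forms and O4-H7 forms. C2-C8 breaks and O7-H7 breaks. C2-O7 rises to a double bond, and C5-O4 drops to a single bond. Follow the reacting atoms round, C2, C8, C5, O4, H7, O7 and back to C2, and you count a ring of six atoms.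

What would one expect with only these structures at hand? A forecaster who saw no numbers tried this. The forecaster reasoned that the methyl transfer should be the costly part of the step. It reasoned that a methyl carbon has directional bonding, so it could not bridge two carbon centres comfortably. The forecaster therefore expected a very costly shift in the gas phase. It expected the methyl group to be largely detached from C2 before any meaningful bonding to C5. The forecaster thought the proton transfer would be cheap by comparison. It expected the proton to hop to O4 afterward in a distinct stage, once alkoxide character on O4 would be established. The forecaster judged that the saddle point should sit near the midpoint of the heavy-atom motion.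

Now we walk the path. Two conventions come before any number. On energies, the level is B3LYP-D3(BJ)/def2-SVP in the gas phase and the energies are given in electronic energy, unless something else is named; a barrier is counted from the minimum at the reactant end of the path. On the bonding measures, the charges are IAO charges and the bond orders are of Wiberg's kind, in the IAO basis.

Look at the top of the path, and there at the methyl carbon between its two partners and at the proton between its two oxygens: 49% into the stretch of the path in which the bonds change, the electronic energy at B3LYP-D3(BJ)/def2-SVP in the gas phase stands at 59.7 kcal/mol above the minimum at the reactant end of the path; C8-C5 is 2.21 Å long (bond order 0.40), O4-H7 is 1.32 Å long (0.32), C2-C8 is 2.21 Å long (0.38), O7-H7 is 1.10 Å long (0.54). The climb to this point appears in the calculation as a barrier in electronic energy above the minimum at the reactant end of the path at B3LYP-D3(BJ)/def2-SVP in the gas phase that comes to 59.7 kcal/mol. A single-point energy on the same geometries yields a barrier in electronic energy above the minimum at the reactant end of the path at ωB97M-V/def2-TZVP//B3LYP-D3(BJ)/def2-SVP in the gas phase that comes to 65.1 kcal/mol. On the height: the blind forecast of 58.0 kcal/mol for the barrier in electronic energy above the minimum at the reactant end of the path at B3LYP-D3(BJ)/def2-SVP in the gas phase was 1.7 kcal/mol too low, which counts as a hit. As for where the saddle point lies, the blind forecast that the transition state would be central holds: judged by how far the bond changes have come, the transition state is central.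

The next question is how the four bonds are timed. For the proton's two bonds the calculation has an answer: along the path O7-H7 and O4-H7 change together. The blind forecast that the path would run in two stages does not hold: the path has a single stage. Concerning the two bonds of the methyl carbon, the forecast that C2-C8 would change before C8-C5 along the path has the numbers leaning its way: the bond orders at the top of the path put the breaking of C2-C8 ahead of the forming of C8-C5, though the lead is not large enough on every measure for a firm call.

Finally, go to the product end of the stretch and check where C8 and H7 have arrived, and what energy is left: 98% into the stretch of the path in which the bonds change, the electronic energy at B3LYP-D3(BJ)/def2-SVP in the gas phase stands at 12.5 kcal/mol above the minimum at the reactant end of the path; C8-C5 is 1.75 Å long (bond order 0.92), O4-H7 is 0.99 Å long (0.73), C2-C8 is 2.57 Å long (0.02), O7-H7 is 1.58 Å long (0.14).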